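Student: When this enone meets methylcyclopropene, which of the two approaches, exo or endo, has which barrier, and how far apart are they?

Tutor: Let us begin with what the drawings tell us. The first molecule is `C=C[C:1]([CH:6]=[CH2:8])=[O:4]`. Its carbonyl carbon C1 is bonded to the oxygen O4 and carries two vinyl groups. One of these vinyl groups, made of C6 and the methylene end C8, takes part in the reaction; the other vinyl group stays as it is. The second molecule is `C[C:2]1=[CH:9]C1`, a ring of three carbon atoms with one double bond in it. C2 of that double bond bears a methyl group, C9 bears a hydrogen, and an unlabelled methylene closes the small ring.

Two new bonds are needed. C8-C9 forms and O4-C2 forms, so the methyl-bearing carbon ends up on oxygen. In the drawn product C6-C1 rises to a double bond, while C8-C6 drops to a single bond, C1-O4 drops to a single bond and C9-C2 drops to a single bond. The reacting atoms form a ring of six atoms at the transition state. Both paths make the very same bonds. They go by the names exo and endo, and they give `C=CC1=CC[C@@H]2C[C@]2(C)O1` and `C=CC1=CC[C@H]2C[C@@]2(C)O1`. These are mirror images, and the hand drawn is arbitrary: each path gives both enantiomers.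

What would one say from the structures alone? A forecaster expected that the bond making itself would not separate the two approaches. The forecaster reasoned that the contacts beside the reacting atoms should settle the matter. In the forecaster's view, the ring methylene in the endo arrangement would lie against the enone in an attractive contact. It reasoned that the exo arrangement would bring the methyl group on C2 toward C1 and its spare vinyl group, with nothing to make up for that. The forecaster expected that the endo path would have the lower barrier. It thought the margin should stay moderate, because the carbon-oxygen bond being made would still be long.

A word on conventions: unless something else is named, an energy here is an electronic energy at ωB97M-V/def2-TZVP on geometries from B3LYP-D3(BJ)/def2-SVP in the gas phase, and a barrier is counted from the separated molecules. On the order of the two barriers, the blind forecast that the endo path would have the lower barrier holds: the barrier in electronic energy above the separated molecules at ωB97M-V/def2-TZVP//B3LYP-D3(BJ)/def2-SVP in the gas phase on the endo path, 9.7 kcal/mol, is lower than that on the exo path, 14.2 kcal/mol. The blind forecast of 2.0 kcal/mol for the gap by which the endo path would lie below the other, both barriers taken in electronic energy above the separated molecules at ωB97M-V/def2-TZVP//B3LYP-D3(BJ)/def2-SVP in the gas phase, came out 2.5 kcal/mol too small.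

Now follow each path to its saddle point. The optimised exo structure has lengths of 2.16 Å for C8-C9 and 2.31 Å for O4-C2 at the exo transition state. The endo one shows lengths of 2.14 Å for C8-C9 and 2.35 Å for O4-C2 at the endo transition state. To speak of how far the bonds have come we need one definition: the bond orders are of Wiberg's kind, in the IAO basis and the charges are IAO charges, at B3LYP-D3(BJ)/def2-SVP. Along the exo approach, C8-C9 is further along than O4-C2 at the exo transition state, and at the endo transition state, C8-C9 is further along than O4-C2. As for the place of the saddle points on the way, the transition state is early in both paths.

What do the two saddle points share? In the calculation, the two paths are about the same in the C8-C9 distance, the charge on O4, the charge on C9 and the charge on C2, all at the transition state. Where they part is the bond to oxygen: O4-C2 at the exo transition state, 2.31 Å, is shorter than that bond at the endo transition state, 2.35 Å. The products give a further check, and here the reaction energy in electronic energy between the separate, relaxed molecules of the two sides at ωB97M-V/def2-TZVP//B3LYP-D3(BJ)/def2-SVP in the gas phase on the exo path, -56.1 kcal/mol, and that on the endo path, -56.2 kcal/mol, are about the same. Since both paths give the same racemic product, that small gap can only come from the conformers computed.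

That brings us to your question. Among the two approaches, the endo path is favoured over the exo path, of the paths computed. For the distance between them, the barrier in electronic energy above the separated molecules at ωB97M-V/def2-TZVP//B3LYP-D3(BJ)/def2-SVP in the gas phase of the endo path lies 4.5 kcal/mol below that of the exo path.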